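`O=[C:9]1[CH2:7][C@:6](c2ccccc2)(c2ccccc2F)[O:8]1`

A phenyl ring and an ortho-fluorophenyl ring sit on C6 in the reaction as drawn, `O=[C:9]1[CH2:7][C@:6](c2ccccc2)(c2ccccc2F)[O:8]1>>O=[C:9]=[O:8].Fc1ccccc1[C:6](c1ccccc1)=[CH2:7]`. As drawn, from left to right, this step is a loss of carbon dioxide from a beta-lactone ([2+2] cycloreversion to an alkene). The reactant, `O=[C:9]1[CH2:7][C@:6](c2ccccc2)(c2ccccc2F)[O:8]1`, contains a four-membered ring made up of C6, C7, C9 and O8. C6 is a stereocentre with four different neighbours: the two aryl rings, the ring oxygen O8 and the methylene carbon C7. C7 bears two hydrogens and stands between C6 and the carbonyl carbon C9. C9 carries an exocyclic carbonyl oxygen, which has no label, and its remaining ring bond runs to O8. O8 therefore links C9 to C6, and the ring holds an ester group. On the aryl ring with the fluorine, that atom stands on the carbon next to the one bonded to C6. Neither aryl ring has a bond on the list of changes. Two ring bonds break: C7-C9 and C6-O8. Of the two ring bonds that remain, C7-C6 rises to a double bond and O8-C9 rises to a double bond, and the four-membered ring is gone. One product is `O=[C:9]=[O:8]`, in which C9 bears two double bonds to oxygen. The other is `[CH2:7]=[C:6](c1ccccc1)c1ccccc1F`, in which the new double bond joins C6, now bearing the two aryl rings alone, to C7, now a methylene end. C6 is no longer a stereocentre. Electronic energies in the gas phase, barriers from the reactant at its lowest located minimum; both levels on geometries from B3LYP-D3(BJ)/def2-SVP. At M06-2X/def2-TZVP this step's barrier is 36.7 kcal/mol, at ωB97M-V/def2-TZVP 36.8 kcal/mol: a move by +0.1 kcal/mol. Of its class 167 steps are computed alike: for them that move has a median of -0.6 kcal/mol, and eight of ten lie between -1.2 kcal/mol and 0.0 kcal/mol: this step lies over the upper end of that span. Add the class's median to a barrier at M06-2X/def2-TZVP: in eight of ten or more of these steps the sum lay within 0.6 kcal/mol of the barrier at ωB97M-V/def2-TZVP; on a next step of the class allow for as much. For this step the sum is 36.1 kcal/mol and the barrier at ωB97M-V/def2-TZVP 36.8 kcal/mol: 0.7 kcal/mol apart, outside the allowance; taken as it is, the barrier at M06-2X/def2-TZVP misses that at ωB97M-V/def2-TZVP by 0.1 kcal/mol; this step is itself among the 167 steps counted.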